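`CO[C@@H:2]1[CH2:5][N:4]1[N:7]=O`

Two bonds have to break in this step, C2-N4 and C5-N4, and both belong to one ring: `CO[C@@H:2]1[CH2:5][N:4]1[N:7]=O>>CO[CH:2]=[CH2:5].O=[N+:7]=[N-:4]`. Look at the left side with me. The drawn reactant holds a three-membered ring. C2, C5 and N4 make up that ring. C2 carries the methoxy group, C5 is a methylene, and N4 carries the nitroso group through N7. As drawn, no bond joins a new pair of atoms. Now look at the right side. C2-C5 rises to a double bond, and N4-N7 rises to a double bond. N4 has left both ring carbons and stays attached to N7, so one molecule has become two: `C=COC` and `[N-]=[N+]=O`.

As drawn, from left to right, this step is a cheletropic loss of nitrous oxide from an N-nitrosoaziridine.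

What do you want to know about it? How high is the barrier? From which point is it counted? And what becomes of the number when you change the level of theory?

Let us fix the convention for the energies: unless something else is named, an energy here is an electronic energy at ωB97M-V/def2-TZVP on geometries from B3LYP-D3(BJ)/def2-SVP in the gas phase, and a barrier is counted from the reactant at its lowest located minimum. How high, then? This step has a barrier of 16.4 kcal/mol in electronic energy above the reactant at its lowest located minimum at ωB97M-V/def2-TZVP//B3LYP-D3(BJ)/def2-SVP in the gas phase.

From where else can you count? There is one molecule on the left of the arrow. The path itself also has a minimum at its reactant end, and that minimum is a starting point of its own. Counted from there, the step has a barrier of 16.4 kcal/mol in electronic energy above the minimum at the reactant end of the path at ωB97M-V/def2-TZVP//B3LYP-D3(BJ)/def2-SVP in the gas phase.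

What happens when you keep the geometries and change the level? The barrier in electronic energy above the reactant at its lowest located minimum in the gas phase, always with the saddle point and the minima on both sides as optimised at B3LYP-D3(BJ)/def2-SVP, comes to 14.4 kcal/mol at B3LYP-D3(BJ)/def2-SVP, 11.3 kcal/mol at B3LYP-D3(BJ)/def2-TZVP, 18.1 kcal/mol at M06-2X/def2-TZVP, 15.4 kcal/mol at PBE0-D3(BJ)/def2-TZVP and 16.4 kcal/mol at ωB97M-V/def2-TZVP.

Now measure each new level against the level of the geometries. Begin with the level that keeps the functional of the geometries. Set against B3LYP-D3(BJ)/def2-SVP, B3LYP-D3(BJ)/def2-TZVP//B3LYP-D3(BJ)/def2-SVP lowers the barrier, counted from the reactant at its lowest located minimum, by 3.1 kcal/mol, both in electronic energy in the gas phase. What happens when the functional changes as well? Set against B3LYP-D3(BJ)/def2-SVP, M06-2X/def2-TZVP//B3LYP-D3(BJ)/def2-SVP raises the barrier, counted from the reactant at its lowest located minimum, by 3.7 kcal/mol, both in electronic energy in the gas phase. And the remaining hybrid functional, what does it do? Set against B3LYP-D3(BJ)/def2-SVP, PBE0-D3(BJ)/def2-TZVP//B3LYP-D3(BJ)/def2-SVP moves the barrier, counted from the reactant at its lowest located minimum, by 1.0 kcal/mol, which counts as about the same, both in electronic energy in the gas phase.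

Where does the step lead, once you are over the saddle point? The path has a reaction energy of -27.7 kcal/mol in electronic energy between the minima at the two ends of the path at ωB97M-V/def2-TZVP//B3LYP-D3(BJ)/def2-SVP in the gas phase. It also has a reaction energy of -31.3 kcal/mol in electronic energy between the minima at the two ends of the path at B3LYP-D3(BJ)/def2-SVP in the gas phase.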